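In `C[Si](C)(C)C/[C:2](=[N:8]\C)[O:3][C:9](C)=O>>C[Si](C)(C)C[C:2]([N:8](C)[C:9](C)=O)=[O:3]` one bond has to be made, N8-C9, and one has to be broken, O3-C9. Two bonds that already exist change as well: C2-O3 rises to a double bond and C2-N8 drops to a single bond.

What changes its partner? C9 carries a methyl group and a doubly bonded oxygen on both sides of the arrow. On the left C9 is attached to O3, and on the right it is attached to N8. The unit that changes its partner is an acetyl group, whole on both sides.

What stays in place? C2 keeps its trimethylsilylmethyl group, and N8 keeps its methyl group. None of the bonds at silicon changes. C2 stays bonded to O3 and to N8: neither of these two bonds is lost, and each one changes its order.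

What does each end look like? On the left, N8 bears its methyl group, is doubly bonded to C2 and has no bond to C9, while O3 is singly bonded to C2 and to C9. The left side has one carbonyl group. On the right, N8 has three single bonds, to its methyl group, to C2 and to C9, while O3 is a carbonyl oxygen on C2. The right side has two carbonyl groups on the one nitrogen. The atoms on the two sides are the same, so the structures are isomers, and neither bears a formal charge.

One saddle point joins these two structures. How high does it stand?

Energies are electronic, at B3LYP-D3(BJ)/def2-SVP; the barrier is counted from the minimum at the reactant end of the path; each number in a solvent rests on single points at the gas-phase geometries and is set against the gas phase; 0.5 kcal/mol or less counts as about the same. In the calculation, the passage of the acetyl group from O3 to N8 has a barrier of 17.6 kcal/mol in the gas phase.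

The conductor-like model lowers the barrier by 0.6 kcal/mol in acetonitrile and lowers it by 0.3 kcal/mol in toluene: the second counts as about the same as in the gas phase. SMD lowers the barrier by 0.8 kcal/mol in acetonitrile and lowers it by 1.1 kcal/mol in toluene. Between the conductor-like model and SMD the barrier differs most for toluene: by 0.8 kcal/mol, SMD's being the lower.

The charges are IAO charges. The labelled atoms are C2, the carbon bearing the trimethylsilylmethyl group; O3, the oxygen bonded to C2; N8, the nitrogen bearing the methyl group; and C9, the carbonyl carbon of the acetyl group; at these atoms N8-C9 forms, O3-C9 breaks, C2-O3 rises to a double bond and C2-N8 drops to a single bond. Signs aside, the labelled atoms bear 0.12 e more charge at the transition state than at the reactant end of the path. Of every 100 steps computed alike whose labelled atoms bear over 0.10 e more charge, signs aside, at the transition state, acetonitrile in the conductor-like model lowers the barrier in 64, leaves it about the same in 20 and raises it in 16: this step is one of the 64 with the lower barrier; in SMD acetonitrile lowers this step's barrier.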